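I start at the reactant end of the path, with the two molecules as drawn. I write the whole step out: `C/[N:7]=[N+:3](\C)[N-:4]c1ccccc1.Cl[C:6]#[CH:1]>>C[N:7]1[N:3](C)[N:4](c2ccccc2)[CH:1]=[C:6]1Cl`.

I take the left partner apart. It is a chain of three nitrogens: N7, N3 and N4. N7 carries a methyl group and is double-bonded to N3. N3 carries a second methyl group and the positive charge. N4 carries the phenyl group and the negative charge. Now the right partner. C6 bears the chlorine, C1 bears a hydrogen, and a triple bond joins them.

As drawn, from left to right, this step is a 1,3-dipolar cycloaddition of an azimine to an alkyne.

I read the bonds off the drawing. Two bonds form: N7-C6 and N4-C1. I walk round the drawn product: N7, N3, N4, C1, C6, and back to N7. That is a five-membered ring. N7-N3 drops to a single bond. C6-C1 drops to a double bond. The chlorine stays on C6. The phenyl group stays on N4. Each methyl group stays on its nitrogen.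

That is all the drawing gives me. The rest I take from the calculation. I fix my terms now: unless something else is named, an energy here is an electronic energy at B3LYP-D3(BJ)/def2-SVP in the gas phase, and a barrier is counted from the complex of the two partners. For the bonds, the bond orders are of Wiberg's kind, in the IAO basis.

Where does the transition state lie? The transition state lies at 38% of the stretch of the path in which the bonds change.

How far have N7-C6 and N4-C1 changed there? The two forming bonds have made 30% of their change in bond order at the transition state, on average: by that measure (under 40% early, over 60% late) it is early; where it lies on the way, in per cent of the stretch, is another measure.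

How high does the transition state stand? The calculation gives a 17.9 kcal/mol barrier in electronic energy above the complex of the two partners at B3LYP-D3(BJ)/def2-SVP in the gas phase. Right beside it, the second level gives a 19.9 kcal/mol barrier in electronic energy above the complex of the two partners at ωB97M-V/def2-TZVP//B3LYP-D3(BJ)/def2-SVP in the gas phase.

The path has a single stage. I go on along the path and keep my eyes on N7, C6, N4 and C1. 50% into the stretch of the path in which the bonds change, the electronic energy at B3LYP-D3(BJ)/def2-SVP in the gas phase stands at 15.5 kcal/mol above the complex of the two partners; N7-C6 is 1.94 Å long (bond order 0.54), N4-C1 is 2.12 Å long (0.44).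

I stay with N7-C6 and N4-C1. 96% into that stretch the energy stands at -33.6 kcal/mol; N7-C6 is 1.45 Å long (bond order 1.05), N4-C1 is 1.60 Å long (0.92).

The point at 96% of that stretch is not the path's end: its energy stands 14.5 kcal/mol above the minimum at the product end of the path. The calculation closes the step with a reaction energy in electronic energy between the minima at the two ends of the path at B3LYP-D3(BJ)/def2-SVP in the gas phase that comes to -48.1 kcal/mol.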